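`O=c1o[cH:3][cH:5][cH:8][c:2]1C(F)(F)F.COB(OC)[C:1]#[CH:6]>>COB(OC)[C:1]1=[CH:6][C@H:3]2OC(=O)[C@:2]1(C(F)(F)F)[CH:8]=[CH:5]2`

`O=c1o[cH:3][cH:5][cH:8][c:2]1C(F)(F)F.[CH:1]#[CH:6]>>O=C1O[C@H:3]2[CH:5]=[CH:8][C@:2]1(C(F)(F)F)[CH:1]=[CH:6]2`

The pair shown is made of two reactions of a single class: from left to right as drawn, a Diels-Alder reaction of a 2-pyrone with an alkyne each time.

The dimethoxyboryl member and the hydrogen member share one left-hand molecule, a six-membered ring of five carbons and one oxygen, with a carbonyl group beside the ring oxygen and a trifluoromethyl group on the next ring carbon. That carbon is C2; from it the ring runs on through C8 and C5 to C3, which is bonded to the ring oxygen. The partner on the left-hand side is in each case an alkyne, C1 triply bonded to C6, with a hydrogen on C6. The right-hand side of each reaction holds a single bridged molecule. C2 and C3 are its bridgeheads, joined by three bridges: C1 and C6; C8 and C5; and the ester unit of ring oxygen and carbonyl carbon. Two bonds form, C2-C1 and C3-C6, and no pair of bonded atoms comes apart. C2-C8 and C5-C3 each drop to a single bond, C8-C5 rises to a double bond, and C1-C6 drops from a triple to a double bond. The one group that is changed stands on C1: a dimethoxyboryl group, bonded through boron, in the dimethoxyboryl member, and a hydrogen atom in the hydrogen member. On both sides it sits directly on an atom whose bonds change, and on the right-hand side that atom, C1, is bonded to C2, the carbon bearing the trifluoromethyl group.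

In the solvent model no structure is relaxed again: reactants and products stand as optimised in the gas phase; reaction energies are ranked with their signs, the more negative being the lower, and not ranked at 1.0 kcal/mol or less apart; one definition serves both members: right-hand side less left-hand side, taken between the separate, relaxed molecules of the two sides; what is compared throughout is the electronic reaction energy at B3LYP-D3(BJ)/def2-SVP. For the reaction energy in the gas phase the calculation returns -33.3 kcal/mol for the dimethoxyboryl member and -38.8 kcal/mol for the hydrogen member; the difference comes to 5.5 kcal/mol, and the lower value belongs to the hydrogen member. In a conductor-like polarizable continuum model of toluene the dimethoxyboryl member shows a reaction energy of -31.5 kcal/mol, the hydrogen member one of -37.2 kcal/mol; the two differ by 5.7 kcal/mol, with the hydrogen member the lower. On paper, the hydrogen member's reaction forwards and the dimethoxyboryl member's backwards add up to an exchange, whose energy is the hydrogen member's reaction energy less the dimethoxyboryl member's. The shifts from the gas phase to the conductor-like model of toluene are +1.8 kcal/mol (the dimethoxyboryl member) and +1.6 kcal/mol (the hydrogen member); the difference between the two changes by 0.2 kcal/mol, from -5.5 kcal/mol to -5.7 kcal/mol. For 533 pairs from 315 reactions of the class, this change of medium shifts a reaction energy by 1.1 kcal/mol and the difference within a pair by 0.3 kcal/mol, median sizes; in eight pairs out of ten the difference changes by at most 0.5 kcal/mol; ranking is possible in the gas phase for 414 pairs: in the conductor-like model of toluene the ranking comes out the same in 395, opposite in none, too close to call in 19; that count includes this pair. In the case of one more pair from this class, take the difference in the conductor-like model of toluene to be its value in the gas phase: within 0.5 kcal/mol of that value eight times out of ten; of the 414 ranked pairs the ranking survives in 395; for a single reaction energy the median shift is 1.1 kcal/mol, two times the difference's 0.3 kcal/mol or more; the 0.5 kcal/mol reflects how the differences scatter, not how accurate the continuum model is. The rule, applied to this pair, misses by 0.2 kcal/mol, within the 0.5 kcal/mol allowed; the ranking is the same both times: the hydrogen member lies lower in the gas phase and in the conductor-like model of toluene.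

How often such an estimate holds was counted on some computed cases of the class; for further cases it may hold less often.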